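A: Start with the structure, `C[C:5](=[O:3])/[C:6](N)=[C:2](\C)O`. C5 is a carbonyl carbon: it carries a methyl group and the oxygen O3. Next to it stands C6, which bears an amino group. C6 is drawn with a double bond to C2, and C2 carries a methyl group and a hydroxyl group.

B: And in the product, `C[C:5]1=[C:6](N)[C@:2](C)(O)[O:3]1`?

A: O3 is bonded to C2 as well, so a ring has closed. C2-O3 forms. C6-C2 drops to a single bond, C6-C5 rises to a double bond, and C5-O3 drops to a single bond. C2 ends up with four different neighbours: methyl, hydroxyl, O3 and C6.

B: Which atoms take part at the saddle point?

A: C2, O3, C5 and C6; there the reacting atoms form a ring of four atoms. The saddle point and the minima on both sides were optimised at B3LYP-D3(BJ)/def2-SVP; the other levels are single points on those geometries.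

B: Then two things are open. How high is the climb to that saddle point, and how much does the number move when the level changes? State the convention before any energy.

A: Gladly: what follows is electronic energy at B3LYP-D3(BJ)/def2-SVP in the gas phase wherever nothing else is named, with each barrier counted from the minimum at the reactant end of the path.

B: Now the barriers.

A: The calculation gives the following: on the geometries optimised at B3LYP-D3(BJ)/def2-SVP, the saddle point's and those of the minima on both sides, the barrier in electronic energy above the minimum at the reactant end of the path in the gas phase comes to 43.6 kcal/mol at B3LYP/def2-SVP, 41.6 kcal/mol at ωB97M-V/def2-TZVP and 44.0 kcal/mol at B3LYP-D3(BJ)/def2-SVP.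

B: What about the reaction energies?

A: For the geometry's own level the calculation gives a reaction energy of 30.1 kcal/mol in electronic energy between the minima at the two ends of the path at B3LYP-D3(BJ)/def2-SVP in the gas phase. Taking away the dispersion term, it gives a reaction energy of 29.0 kcal/mol in electronic energy between the minima at the two ends of the path at B3LYP/def2-SVP//B3LYP-D3(BJ)/def2-SVP in the gas phase. With the other functional and basis set it gives a reaction energy of 24.9 kcal/mol in electronic energy between the minima at the two ends of the path at ωB97M-V/def2-TZVP//B3LYP-D3(BJ)/def2-SVP in the gas phase.

B: And the shifts of the barrier against the geometry's own level, in the same order?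

A: By the calculation, going from B3LYP-D3(BJ)/def2-SVP to B3LYP/def2-SVP//B3LYP-D3(BJ)/def2-SVP, in electronic energy in the gas phase, moves the barrier, counted from the minimum at the reactant end of the path, by 0.3 kcal/mol, which counts as about the same. For the other functional, going from B3LYP-D3(BJ)/def2-SVP to ωB97M-V/def2-TZVP//B3LYP-D3(BJ)/def2-SVP, in electronic energy in the gas phase, lowers the barrier, counted from the minimum at the reactant end of the path, by 2.4 kcal/mol.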